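Take the drawing as it stands, and read off what sits on each reacting atom: `COC(OC)/[C:2](C)=[S+:4]/[O-:5].FC(F)(F)[C:7]#[CH:9]>>COC(OC)[C@:2]1(C)[S:4][O:5][C:7](C(F)(F)F)=[CH:9]1`. The step drawn here, read from left to right, is a 1,3-dipolar cycloaddition of a sulfine (a thiocarbonyl oxide) to an alkyne.

What do you see at C2? This carbon of the sulfine `COC(OC)/[C:2](C)=[S+:4]/[O-:5]` carries a methyl group and a dimethoxymethyl group, a carbon with two methoxy groups and one hydrogen, attached directly to C2. C2 is double-bonded to S4, and S4 is bonded to O5. As drawn, S4 has the positive formal charge and O5 the negative one.

And the alkyne `[CH:9]#[C:7]C(F)(F)F`? Its two reacting atoms are C7 and C9. C7 carries the trifluoromethyl group, and C9 is the terminal carbon, with one hydrogen on it. The two ends of the triple bond differ, and you can ask which end goes to which atom of the sulfine. The drawing answers that: C9 goes to C2, and C7 goes to O5.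

Which bonds change, then? Two bonds form: C2-C9 is a new bond between two carbons, and O5-C7 is a new bond from oxygen to carbon. C2-S4 drops to a single bond. C9-C7 is a triple bond in the alkyne and a double bond in the product `COC(OC)[C@@]1(C)C=C(C(F)(F)F)OS1`. Does anything come apart? On the drawing, nothing does: each atom of both reactants is still there in the product, and the formal charges are gone.

At the saddle point, the reacting atoms C2, S4, O5, C7 and C9 form a ring of five atoms.

What does the product look like? Its five-membered ring runs from C2 through S4, O5, C7 and C9 back to C2. C2 now has four different neighbours: the methyl group, the dimethoxymethyl group, S4 and C9. It is drawn as a stereocentre. S4 has C2 and O5 as its neighbours. C7 bears O5 and the trifluoromethyl group, and C9 keeps its hydrogen.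

How far a bond has come means the share that it has made of its change in Wiberg bond order between the path's two ends; energies are electronic, at B3LYP-D3(BJ)/def2-SVP, in the gas phase, counted from the complex of the two partners. 17.9 kcal/mol is the barrier, -58.7 kcal/mol the reaction energy. The saddle point in numbers: C2-C9 2.18 Å (bond order 0.35) and O5-C7 2.16 Å (bond order 0.28). 31%: so far, on the mean, the two forming bonds have come at the saddle point; over 405 steps of the class, computed alike, the median is 30%, and the middle eight tenths run from 28% to 31%: this step lies at the upper edge of that span. Cut in two at their median reaction energy, -57.5 kcal/mol, these steps part so: the more downhill half has its saddle points at a median of 29%, the other half at 30%: in this class the two halves do not part clearly; this step is of the more downhill half. Three classes, computed alike and ordered by their median reaction energies, each with that median and, behind it, the median of how far the bonds have come at its saddle points: this step's class, 405 steps: -57.5 kcal/mol, 30%; a 1,3-dipolar cycloaddition of a diazo compound to an alkene, 657 steps: -23.3 kcal/mol, 34%; a loss of carbon monoxide from a furan-2,3-dione to an alpha-oxoketene, 158 steps: +18.8 kcal/mol, 69%. A basis as small as def2-SVP describes oxidised sulfur poorly. With the geometries unchanged, a better level, ωB97M-V/def2-TZVP, gives this step a barrier of 25.7 kcal/mol and a reaction energy of -49.6 kcal/mol. At ωB97M-V/def2-TZVP the median reaction energy for this step's class would be about -50 kcal/mol in place of -57.5 kcal/mol. At ωB97M-V/def2-TZVP the median reaction energy for the 1,3-dipolar cycloaddition of a diazo compound to an alkene would be about -31 kcal/mol in place of -23.3 kcal/mol.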